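Look at `C/[CH:5]=[C:2](\O)C[C:8](N)=[O:3]` with me and read only what is drawn. C5 is an alkene carbon carrying a methyl group and a hydrogen. Its partner in the double bond, C2, carries a hydroxyl group and a methylene group. That methylene group leads on to C8, the carbonyl carbon of a primary amide, which bears the amino group and is doubly bonded to O3. You have two double bonds in one chain, with one saturated carbon between them.

Now look at the product, `C[CH:5]1[O:3][C:8]2(N)C[C:2]21O`. What has to happen to get there? C8-C2 forms, and C5-O3 forms. C2-C5 drops to a single bond, and C8-O3 drops to a single bond as well. The product as drawn is bicyclic: C2, C8 and the methylene carbon make up a three-membered ring, and it shares the C8-C2 edge with a four-membered ring that holds the oxygen. And at the saddle point? There the reacting atoms C2, C5, O3 and C8 form a ring of four atoms.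

The geometries of the saddle point and of the minima on both sides were optimised once, at B3LYP-D3(BJ)/def2-SVP; the other levels were evaluated as single points on those structures. That leaves you with questions. How high is the barrier of this step? What does it come to when the dispersion term is left out, or at M06-2X/def2-TZVP?

Before any energy, the convention: the level is B3LYP-D3(BJ)/def2-SVP in the gas phase and the energies are given in electronic energy, unless something else is named; a barrier is counted from the minimum at the reactant end of the path.

Take the shifts, one level after another. What is the share of the dispersion correction? In the calculation, at B3LYP-D3(BJ)/def2-SVP, in electronic energy, the D3(BJ) dispersion term moves the barrier, counted from the minimum at the reactant end of the path, by 1.0 kcal/mol, which counts as about the same. And the other level, with its own basis set? Here, set against B3LYP-D3(BJ)/def2-SVP, M06-2X/def2-TZVP//B3LYP-D3(BJ)/def2-SVP moves the barrier, counted from the minimum at the reactant end of the path, by 0.5 kcal/mol, which counts as about the same, both in electronic energy in the gas phase.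

Now you are ready for the barriers themselves. For this saddle point, the barrier in electronic energy above the minimum at the reactant end of the path in the gas phase, always with the saddle point and the minima on both sides as optimised at B3LYP-D3(BJ)/def2-SVP, comes to 78.3 kcal/mol at B3LYP-D3(BJ)/def2-SVP, 79.3 kcal/mol at B3LYP/def2-SVP and 77.8 kcal/mol at M06-2X/def2-TZVP.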